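`F[C:7]1=[CH:9][CH2:4][CH:8]=[CH:6][CH2:1]1>>F[c:7]1[cH:9][cH:4][cH:8][cH:6][cH:1]1.[H][H]`

`Brc1ccc([C:7]2=[CH:9][CH2:4][CH:8]=[CH:6][CH2:1]2)cc1>>Brc1ccc(-[c:7]2[cH:9][cH:4][cH:8][cH:6][cH:1]2)cc1.[H][H]`

The two reactions shown share their class: either one, taken from left to right as drawn, is a loss of dihydrogen from a cyclohexa-1,4-diene to an arene.

The single change: the fluoro member has a fluoro group on C7, and the 4-bromophenyl member has a 4-bromophenyl group on C7, joined through one of its ring carbons. Left-hand side of each reaction: one molecule, a six-membered ring with two methylene carbons, C4 bearing H4 and C1 bearing H1. Right-hand side of each: two molecules, the arene and dihydrogen. New on the right is the H4-H1 bond; gone are H4-C4 and C1-H1. In the left-hand ring, C9-C7 and C6-C8 are drawn double, and C4-C9, C4-C8, C7-C1 and C1-C6 are drawn single; on the right all six are bonds of an arene ring. Where the group sits: on C7, on both sides. C7 is bonded to C1, so the group stands next to a carbon that gives up a hydrogen. C4, the other such carbon, is reached from C7 through C9. In the 4-bromophenyl member, the bromine stands on the phenyl carbon opposite the link to C7, further off from these atoms.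

Gas phase and electronic energy are common to the four reaction energies; two reaction energies within 1.0 kcal/mol of each other are too close to call; otherwise the more negative one is named as the lower; at neither level is a structure relaxed again: reactants and products stand as optimised at B3LYP-D3(BJ)/def2-SVP; for both members the reaction energy is taken between the separate, relaxed molecules of the two sides, right-hand side less left-hand side.

For the reaction energy at M06-2X/def2-TZVP the calculation returns 1.1 kcal/mol for the fluoro member and -0.7 kcal/mol for the 4-bromophenyl member: the 4-bromophenyl member is lower in reaction energy by 1.8 kcal/mol.

At ωB97M-V/def2-TZVP, 2.4 kcal/mol is computed as the reaction energy of the fluoro member, 0.6 kcal/mol as that of the 4-bromophenyl member: the 4-bromophenyl member is lower in reaction energy by 1.8 kcal/mol.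

The difference, the 4-bromophenyl member's reaction energy less the fluoro member's, is what a formal exchange would cost or give: the 4-bromophenyl member's reaction forwards together with the fluoro member's backwards.

The shifts from M06-2X/def2-TZVP to ωB97M-V/def2-TZVP are +1.3 kcal/mol (the fluoro member) and +1.3 kcal/mol (the 4-bromophenyl member); the difference is -1.8 kcal/mol both times: unchanged to the tenth.

For this class the count runs over 107 pairs, which draw on 71 reactions: a reaction energy shifts by 1.5 kcal/mol in the median, a difference by 0.1 kcal/mol (sizes only); eight in ten differences change by 0.2 kcal/mol at most; for the 45 pairs that can be ranked at M06-2X/def2-TZVP, the ranking at ωB97M-V/def2-TZVP is the same in 43, reversed in none and too close to call in 2; this pair was itself counted.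

Given a further pair from this class, take the difference as it stands at M06-2X/def2-TZVP and use that value at ωB97M-V/def2-TZVP: eight pairs out of ten stay within 0.2 kcal/mol; the ranking is kept in 43 of 45 ranked pairs; one reaction energy alone shifts by 1.5 kcal/mol in the median, at least double the 0.1 kcal/mol of a difference; whether either level is right in itself, these counts do not say.

In this pair the difference is the same to the tenth at both settings, within the rule's 0.2 kcal/mol; at M06-2X/def2-TZVP as at ωB97M-V/def2-TZVP, the lower reaction energy belongs to the 4-bromophenyl member.

How often such an estimate holds was counted on some computed cases of the class; for further cases it may hold less often.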